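`[CH:9]#[N+:4][NH-:3].COC(OC)/[CH:1]=[CH:8]/C`

Five atoms make up the ring in which the bonds change: C9, N4 and N3 from one molecule, C1 and C8 from the other. The reaction as drawn is `[CH:9]#[N+:4][NH-:3].COC(OC)/[CH:1]=[CH:8]/C>>COC(OC)[C@H:1]1[NH:3][N:4]=[CH:9][C@@H:8]1C`. As drawn, from left to right, this step is a 1,3-dipolar cycloaddition of a nitrile imine to an alkene.

Read the left-hand side atom by atom. In `[CH:9]#[N+:4][NH-:3]` the three atoms form a chain: C9 carries one hydrogen and is joined by a triple bond to N4, which bears the formal positive charge, and N4 is joined by a single bond to N3, which carries one hydrogen and the formal negative charge. In `COC(OC)/[CH:1]=[CH:8]/C` C1 and C8 are joined by a double bond. C1 carries the carbon with the two methoxy groups, and C8 carries the methyl group.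

The right-hand side, `COC(OC)[C@H:1]1[NH:3][N:4]=[CH:9][C@@H:8]1C`, holds a five-membered ring. Two bonds form: C9-C8 joins one end of the chain to the carbon bearing the methyl group, and N3-C1 joins the other end to the carbon bearing the methoxy-substituted carbon. C8-C1 drops to a single bond. C9-N4 is drawn double in the ring, and N3 keeps its hydrogen. The two formal charges are gone from the drawing.

The level is B3LYP-D3(BJ)/def2-SVP in the gas phase, the energies are given in electronic energy and a barrier is counted from the complex of the two partners, unless something else is named. By bond order is meant the Wiberg bond order in the IAO basis.

The atoms to look at on the climb are C9 and C8, and N3 and C1. How far apart do they stand, and at what energy, at a point on the way up? 26% of the way along the stretch of the path in which the bonds change, the electronic energy at B3LYP-D3(BJ)/def2-SVP in the gas phase lies 13.5 kcal/mol above the complex of the two partners; C9-C8 measures 2.40 Å (bond order 0.19), N3-C1 measures 2.48 Å (0.16).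

Where does the transition state lie? The transition state comes at 32% of the stretch of the path in which the bonds change.

How far have the bond changes come there? Judged by how far the bond changes have come at the transition state, 24% on average (under 40% early, over 60% late), the transition state is early; the per cent of the stretch says where it lies on the way, which is another measure.

How high is the barrier? The climb comes out as a 13.8 kcal/mol barrier at B3LYP-D3(BJ)/def2-SVP in the gas phase, in electronic energy, above the complex of the two partners, and beside it stands a 14.3 kcal/mol barrier at ωB97M-V/def2-TZVP//B3LYP-D3(BJ)/def2-SVP in the gas phase, in electronic energy, above the complex of the two partners.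

The path runs in one stage. The bonds to look at past the transition state are again C9-C8 and N3-C1, the two that the drawing adds to the ring. How do they stand on the far side of the transition state? 96% of the way along the stretch of the path in which the bonds change, the electronic energy at B3LYP-D3(BJ)/def2-SVP in the gas phase lies 39.0 kcal/mol below the complex of the two partners; C9-C8 measures 1.55 Å (bond order 0.97), N3-C1 measures 1.73 Å (0.87).

The point at 96% of that stretch is not the path's end: its energy stands 16.8 kcal/mol above the minimum at the product end of the path. The calculation gives a reaction energy of -55.8 kcal/mol at B3LYP-D3(BJ)/def2-SVP in the gas phase, in electronic energy, between the minima at the two ends of the path.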